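A: How high is the barrier in each of these molecules?

B: Start with the drawings. The step, each time, is a biaryl-type turn through the plane.

A: Where do the numbers come from?

B: A neural network potential named OrbMol v2 supplied the coordinates and energies.

A: Here is compound P: `CC(C)C[C@H](NC(=O)c1n[n:8](-[c:2]2ccnc3cc(Cl)ccc32)[c:5](-[c:6]2[cH:1]ccc[c:4]2[O:7]C)[cH:3]1)C(=O)O`. C6-C5 links a benzene ring to a five-membered ring with adjacent nitrogens. An amide arm ending in a carboxylic acid hangs from that ring, and C2 belongs to a fused pair of six-membered rings carrying a chlorine. Next to the axis of compound P, C1 bears a hydrogen, C4 bears a methoxy group, C3 bears a hydrogen and N8 bears an aryl ring. In the flat form of compound P C4 lines up with C3, and C1 with N8. At the top the angle between the two ring planes of compound P comes to 4°; it is about 55° at the outset and about 55° at the finish. N8-C2 of compound P turns as well on the way. Where C4 of compound P passes C3, the nearest approach is O7···H3 at 2.19 Å.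

B: Now compound Q: `COc1cc[cH:10][c:11](-[c:15]2[cH:14]ccc[c:16]2-[c:17]2nc3ccccc3o2)[c:12]1OC`. C15-C11 joins a pair of benzene rings, and C17 sits in a five-membered ring of nitrogen and oxygen fused to a further benzene ring. Next to the axis of compound Q, C12 bears a methoxy group, C10 bears a hydrogen, C16 bears an aryl ring and C14 bears a hydrogen. At the top C16 of compound Q faces C10 and C14 faces C12. The twist of one ring against the other of compound Q moves from about 60° through 4° at the top to about 70°. A turn about C16-C17 of compound Q comes with the motion. Where C16 of compound Q passes C10, the nearest approach is C17···H10 at 2.09 Å.

A: Last, compound R: `C[O:25][c:18]1ccc[cH:20][c:23]1-[c:21]1[c:19](-c2ccccc2)c(-c2ccccc2)nn(CCO)[c:22]1=[O:24]`. C23-C21 joins a benzene ring to a six-membered ring with adjacent nitrogens, and a hydroxyethyl chain sits on the nitrogen beside C22. Around C23-C21 of compound R, C18 bears a methoxy group, C20 bears a hydrogen, C19 bears an aryl ring and C22 bears a carbonyl oxygen. In the flat form of compound R C18 lines up with C22, and C20 with C19. The twist about C23-C21 of compound R goes from about 70° at the outset to 10° at the top and to about 60° at the finish. O25-C18 of compound R turns as well on the way. On the edge where C18 of compound R faces C22, the closest contact at the top is O25···O24 at 2.52 Å.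

B: How do the barriers rank?

A: First, a word on the method. The potential was fitted to ωB97M-V with def2-TZVPD.

B: Then take the energies in turn.

A: The measure is gas-phase electronic energy, from the starting minimum.

B: The computation shows a 5.8 kcal/mol barrier for compound P.

A: Each barrier comes from one starting conformer only.

B: The step of compound P ends 1.0 kcal/mol above its start. Next comes a climb of 14.2 kcal/mol to the saddle point for compound Q. The step of compound Q ends 2.7 kcal/mol above its start. The series ends with a saddle point 25.0 kcal/mol above the start for compound R. The end minus the start of compound R is 0.1 kcal/mol, too little to call one the lower.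

A: From the lowest barrier to the highest the order is compound P, compound Q, compound R.

B: Look again at the amide arm of compound P, the fused ring of compound Q and the hydroxyethyl chain of compound R.

A: The molecules differ in more than the groups beside the axis.

B: And the path across the top?

A: One transition state was computed in each molecule, and more may exist.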